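`C/[N+:3]([CH2-:5])=[CH:6]/C.FC(F)(F)[CH:9]=[CH2:8]>>C[N:3]1[CH2:5][CH2:8][C@H:9](C(F)(F)F)[C@@H:6]1C`

`C/[N+:3]([CH2-:5])=[CH:6]/C.C[Se][CH:9]=[CH2:8]>>C[Se][C@@H:9]1[C@H:6](C)[N:3](C)[CH2:5][CH2:8]1`

One class holds both reactions shown: taken from left to right as drawn, either one is a 1,3-dipolar cycloaddition of an azomethine ylide to an alkene.

The trifluoromethyl member and the methylseleno member have the same azomethine ylide on the left-hand side: N3 carries a positive formal charge and a methyl group, C5 is a methylene end with a negative formal charge, and C6 bears a methyl group and is joined to N3 by a double bond. The other molecule on the left-hand side is in each case an alkene with the double bond C9-C8, and C8 is its methylene end. On the right-hand side stands one neutral molecule, with a five-membered ring made of N3, C5, C8, C9 and C6. The right-hand side has two bonds that the left-hand side has not: C6-C9 and C5-C8 form. C6-N3 drops to a single bond, and C9-C8 drops to a single bond. The formal charges on N3 and C5 are gone. The one group that is changed stands on C9: the trifluoromethyl member has a trifluoromethyl group there, bound through its carbon, and the methylseleno member has a methylseleno group, bound through its selenium. On the left-hand side this group sits directly on an alkene carbon whose bonds change; on the right-hand side it sits on that same atom, now a ring carbon joined to C6 and C8.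

Gas phase and electronic energy are common to the four reaction energies; lower means further towards the negative; at 1.0 kcal/mol or less apart, two reaction energies are too close to call; the four numbers rest on the structures optimised at B3LYP-D3(BJ)/def2-SVP; both reaction energies are defined alike: the difference between the separate, relaxed molecules of the two sides, with the left-hand side subtracted. Taken at B3LYP-D3(BJ)/def2-SVP, the reaction energy is -70.1 kcal/mol in the trifluoromethyl member's case and -66.6 kcal/mol in the methylseleno member's: the trifluoromethyl member is lower in reaction energy by 3.5 kcal/mol. At B3LYP-D3(BJ)/def2-TZVP, -60.8 kcal/mol is computed as the reaction energy of the trifluoromethyl member, -58.6 kcal/mol as that of the methylseleno member; the trifluoromethyl member's reaction energy is the lower of the two, by 2.2 kcal/mol. The difference, the methylseleno member's reaction energy less the trifluoromethyl member's, is itself a reaction energy: that of a formal exchange, the methylseleno member's reaction run forwards and the trifluoromethyl member's run backwards. Putting B3LYP-D3(BJ)/def2-TZVP in place of B3LYP-D3(BJ)/def2-SVP shifts the trifluoromethyl member's reaction energy by +9.3 kcal/mol and the methylseleno member's by +8.0 kcal/mol; the difference between the two changes by 1.3 kcal/mol, from +3.5 kcal/mol to +2.2 kcal/mol. Within the class (603 counted pairs from 487 reactions), this change of level shifts a reaction energy by 6.9 kcal/mol and the difference within a pair by 0.5 kcal/mol, median sizes; in eight pairs out of ten the difference changes by at most 1.1 kcal/mol; a lower member can be named at B3LYP-D3(BJ)/def2-SVP in 488 pairs: at B3LYP-D3(BJ)/def2-TZVP the same member is lower in 441, the other in none, and the call is too close in 47; this pair was itself counted for the class. Given a further pair from this class, no correction is applied: the difference at B3LYP-D3(BJ)/def2-SVP is taken over at B3LYP-D3(BJ)/def2-TZVP, and eight times out of ten that misses by 1.1 kcal/mol or less; of the 488 ranked pairs the ranking survives in 441; one reaction energy alone shifts by 6.9 kcal/mol in the median, at least double the 0.5 kcal/mol of a difference; agreement between the two settings is counted; the accuracy of either level is a separate matter. This pair's own difference changes by 1.3 kcal/mol between the two settings, outside the rule's 1.1 kcal/mol; the trifluoromethyl member stays the lower member, at B3LYP-D3(BJ)/def2-SVP and at B3LYP-D3(BJ)/def2-TZVP.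

How often such an estimate holds was counted on some computed cases of the class; for further cases it may hold less often.

On the same geometries the more reliable ωB97M-V/def2-TZVP gives reaction energies of -73.0 kcal/mol for the trifluoromethyl member and -70.5 kcal/mol for the methylseleno member.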